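The forecaster thought at once of a four-centre exchange and expected a costly step. Partner A is `C=[CH:3][OH:2]`, which bears O2 and C3, and partner B is `N/[CH:6]=[CH:1]\O`, which bears C1 and C6. Look at what the two drawings ask for. In partner A, O2 hangs on C3, and C3 is joined by a double bond to a methylene end. In partner B, C1 and C6 share a double bond, with a hydroxyl group on C1 and an amino group on C6. The product keeps the methylene end and its double bond to C3, but now C3 is tied to C1, and C6 carries both O2 and the amino group. So C1-C3 forms, C6-O2 forms and C3-O2 breaks, while C1-C6 drops to a single bond. Two bonds form and one breaks in the same step. C3, O2, C6 and C1 make up the ring of four atoms at the transition state.

The forecaster reasoned that such an exchange through neutral orbitals alone should be unfavourable. It argued that the substituents would soften this somewhat. The amino group on C6 should make C1 the carbon that pushes toward C3. As C1 pushed, C6 would take on iminium character and invite O2 to close onto it. Against that, the forecaster judged the hydroxyl on C3 a poor leaving group. It reasoned that C3 would be electron-rich as well, probably a mistake since this enol's electron-rich carbon is the methylene end, and that the charges of the partners would then match only weakly. A polar route could therefore help only in part. The barrier should then land above ordinary pericyclic values and below a pure four-centre exchange. At the transition state the forecaster expected C1-C3 to be only partly formed. It expected C6-O2 to be somewhat further on with help from the budding iminium at C6. The forecaster judged that bond making and bond breaking would balance around the loop, so the transition state should lie centrally between complex and product.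

Now to the calculation. It locates a saddle point with a single imaginary frequency of 522i cm-1, and the path has a single stage. On the bookkeeping for energies, energies are given in electronic energy at B3LYP-D3(BJ)/def2-SVP in the gas phase, unless something else is named, and a barrier is counted from the complex of the two partners. For the climb over that saddle point, the calculation gives a barrier of 54.4 kcal/mol in electronic energy above the complex of the two partners at B3LYP-D3(BJ)/def2-SVP in the gas phase. The blind forecast of 44.0 kcal/mol for the barrier in electronic energy above the complex of the two partners at B3LYP-D3(BJ)/def2-SVP in the gas phase was 10.4 kcal/mol too low. The step as a whole comes with a reaction energy of -12.8 kcal/mol in electronic energy between the minima at the two ends of the path at B3LYP-D3(BJ)/def2-SVP in the gas phase.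

Where does the cost sit between the two molecules? The electronic distortion energy of partner A at B3LYP-D3(BJ)/def2-SVP in the gas phase, 80.1 kcal/mol, is larger than that of partner B, 25.4 kcal/mol. Set against that stands an electronic interaction energy of -58.9 kcal/mol between the two distorted partners at the transition state at B3LYP-D3(BJ)/def2-SVP in the gas phase.

Now the ring itself. Start with the carbon-carbon bond: the calculation has C1-C3 measuring 1.50 Å at the product end of the path and C1-C3 measuring 1.55 Å at the transition state. The forecast of 2.10 Å for C1-C3 was 0.55 Å too long. The new carbon-oxygen bond comes next, with C6-O2 measuring 1.40 Å at the product end of the path and C6-O2 measuring 2.18 Å at the transition state. The forecast of 2.05 Å for C6-O2 was 0.13 Å too short, which counts as a hit. The carbon-oxygen bond that breaks has C3-O2 measuring 1.34 Å at the reactant end of the path and C3-O2 measuring 1.72 Å at the transition state. C3-O2 at the transition state, 1.72 Å, is shorter than C6-O2, 2.18 Å.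

Turning to the bonding itself, bond orders are Wiberg bond orders in the IAO basis and charges are IAO charges. The ring carries a bond order of 0.90 for C1-C3 at the transition state, a bond order of 0.26 for C6-O2 and a bond order of 0.53 for C3-O2. The double bond of partner B, between C1 and C6, shows a bond order of 1.03 for C1-C6. C1-C3 is further along than C3-O2 at the transition state, and at the transition state, C6-O2 is less advanced than C3-O2. The forecast that C6-O2 would be further on than C1-C3 does not hold. Of the stretching of the three forming and breaking bonds in the imaginary mode, C3-O2 makes up 74%. On average the three forming and breaking bonds stand at 56% of their change in bond order at the transition state. The blind forecast that the transition state would be central holds: the saddle point is central.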